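How much of the two new bonds exists at the transition state of this step, and what does reaching it cost?

The step is drawn as `Cl[C:3]#[N+:2][O-:7].COC[CH:1]=[S:8]>>COC[C@@H:1]1[O:7][N:2]=[C:3](Cl)[S:8]1`.

The step drawn here, read from left to right, is a 1,3-dipolar cycloaddition of a nitrile oxide to a thiocarbonyl group.

Partner A is `[O-:7][N+:2]#[C:3]Cl`, which bears N2, C3 and O7, and partner B is `COC[CH:1]=[S:8]`, which bears C1 and S8.

Which bonds have to change? Two bonds form, C3-S8 and O7-C1, and a five-membered ring of C1, O7, N2, C3 and S8 closes. As drawn, the triple bond C3-N2 becomes a double bond, and S8-C1 drops to a single bond. C3 carries the chlorine and C1 the methoxymethyl group. In partner A, N2 bears the positive formal charge and O7 the negative one.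

Which pairing of frontier orbitals lies closer in energy as the two partners meet? The gap from the HOMO of partner A to the LUMO of partner B at B3LYP-D3(BJ)/def2-SVP, 4.8 eV, is smaller than the gap from the HOMO of partner B to the LUMO of partner A at B3LYP-D3(BJ)/def2-SVP, 5.8 eV.

How long are the new contacts at the saddle point? The optimised structure has lengths of 2.55 Å for C3-S8 and 2.46 Å for O7-C1 at the transition state. The closed ring has a C3-S8 distance of 1.77 Å at the product end of the path and an O7-C1 distance of 1.43 Å.

What bond order has each new contact reached? The bond orders are of Wiberg's kind, in the IAO basis and the charges are IAO charges, at B3LYP-D3(BJ)/def2-SVP. The bond order of C3-S8 at the transition state, 0.20, and that of O7-C1, 0.17, are about the same. In terms of progress, the two forming bonds have made 17% of their change in bond order on average at the transition state, and the calculation puts a synchronicity of 0.93 at the transition state. The bonds of the two partners that give way stand at a C3-N2 bond order of 2.12 at the transition state and an S8-C1 bond order of 1.72.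

Where between reactant and product does this structure lie? This is an early transition state, and the path has a single stage.

What does it cost to bend each partner into shape? The energies start here: what follows is free energy (low modes after Grimme, 1 atm) at ωB97M-V/def2-TZVP on geometries from B3LYP-D3(BJ)/def2-SVP in the gas phase wherever nothing else is named, with each barrier counted from the complex of the two partners. For the bending itself, the electronic distortion energy of partner A at B3LYP-D3(BJ)/def2-SVP in the gas phase, 7.6 kcal/mol, is larger than that of partner B, 2.0 kcal/mol. Set against this cost is an electronic interaction energy of -12.7 kcal/mol between the two distorted partners at the transition state at B3LYP-D3(BJ)/def2-SVP in the gas phase.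

How high is the climb, and where does the step end? The calculation gives a barrier of 7.4 kcal/mol in free energy (low modes after Grimme, 1 atm) above the complex of the two partners at ωB97M-V/def2-TZVP//B3LYP-D3(BJ)/def2-SVP in the gas phase.

The closed ring lies at the far end of the path, with a -48.2 kcal/mol reaction energy in free energy (low modes after Grimme, 1 atm) between the minima at the two ends of the path at ωB97M-V/def2-TZVP//B3LYP-D3(BJ)/def2-SVP in the gas phase.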